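The first reactant, `C[C:5]([CH3:3])=[NH:2]`, is an imine: C5 carries two methyl groups and a double bond to N2, and N2 carries the hydrogen H2. One of the two methyl groups is C3; the other takes no part. The second reactant, `[H]/[N:9]=[N:4]\[H]`, is a diazene in which N4 and N9 are joined by a double bond and each nitrogen bears one hydrogen. The products are `[CH3:3][NH:4][NH2:9]` and `C[C:5]#[N:2]`, and setting them beside the reactants shows what has to change. C3-C5 breaks and C3-N4 forms, so the methyl group is handed from carbon to nitrogen. N2-H2 breaks and H2-N9 forms, so the hydrogen is handed from one nitrogen to the other. Between C5 and N2 the drawn double bond becomes the triple bond of the nitrile, and between N4 and N9 the drawn double bond becomes the single bond of the hydrazine. The atoms C3, C5, N2, H2, N9 and N4 make up a ring of six at the transition state.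

From the structures alone, the forecaster reasoned that the two transfers would take place in one step but unequally. It thought the hydrogen transfer between two nitrogens should be the easy part, since a light atom would have to shift over a small distance only. The forecaster judged the methyl transfer to be the hard part, because the migrating carbon would have to sit between two long partial bonds. The forecaster concluded that the barrier should be high, and that the favourable energy of the products would do little to reduce it. At the transition state it expected a much stretched C3-C5 with its bond order largely gone, and it expected H2-N9 to be partly made. The forecaster inferred that the carbon-carbon cleavage should be the more advanced of the two changes.

How long are the four bonds at the saddle point? The calculation gives lengths of 1.85 Å for H2-N9 and 1.91 Å for C3-N4 and 1.06 Å for N2-H2 and 2.22 Å for C3-C5 at the transition state. On the breaking carbon-carbon bond: the forecast of 2.10 Å for C3-C5 is 0.12 Å shorter than the calculated value and counts as a hit. On the forming bond to hydrogen: the forecast of 1.30 Å for H2-N9 is 0.55 Å shorter than the calculated value.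

How far has each bond come? A word on the measures is needed here: the bond orders are of Wiberg's kind, in the IAO basis and the charges are IAO charges, at B3LYP-D3(BJ)/def2-SVP on the data set's geometries. For the methyl group the calculation gives a bond order of 0.37 for C3-C5 at the transition state and a bond order of 0.54 for C3-N4. For the hydrogen it gives a bond order of 0.79 for N2-H2 and a bond order of 0.10 for H2-N9. As shares of the whole change, C3-C5 stands at 64% of its change in bond order, and C3-N4 stands at 52% of its change in bond order. On the hydrogen side, N2-H2 stands at 14% of its change in bond order, and H2-N9 stands at 11% of its change in bond order. On the pair of bonds that was asked about: the blind forecast that C3-C5 would be further along than H2-N9 at the transition state holds: at the transition state, H2-N9 is less advanced than C3-C5. The two bonds of the ring that only change in order show a bond order of 2.13 for C5-N2 at the transition state and a bond order of 1.58 for N4-N9. Over the four bonds, the four forming and breaking bonds have made 35% of their change in bond order on average, and the transition state is early.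

How high is the barrier? On the convention for the energies: barriers are counted from the separate reactants, each as the data set optimised it on its own; unless something else is named they are given in electronic energy, in the gas phase, at B3LYP-D3/TZVP. The RGD1 data set gives the energies, at B3LYP-D3/TZVP; ours, on the set's geometries, are the bond orders and charges, at B3LYP-D3(BJ)/def2-SVP; the set assigned the saddle point to this reaction with a trained classifier, and it reports no path followed from it at a DFT level. The calculation gives a 74.7 kcal/mol barrier in electronic energy at B3LYP-D3/TZVP in the gas phase (above the separate reactants, each as the data set optimised it on its own). On this height: the blind forecast of 58.0 kcal/mol for the barrier in electronic energy at B3LYP-D3/TZVP in the gas phase (above the separate reactants, each as the data set optimised it on its own) lies 16.7 kcal/mol under the calculated value. For the two sides the calculation gives a reaction energy in electronic energy at B3LYP-D3/TZVP in the gas phase (between the molecules of the two sides, each as the data set optimised it on its own) that comes to -16.1 kcal/mol. For the back reaction it gives a reverse barrier in electronic energy at B3LYP-D3/TZVP in the gas phase (above the separate products, each as the data set optimised it on its own) that comes to 90.8 kcal/mol.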